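Which bonds have to be made and broken in `C[O:8][C:5](=O)[N:4]=[C:9](C)C>>C[O:8][C:9](C)(C)[N:4]=[C:5]=O`? C9-O8 has to be made and O8-C5 has to be broken, and the two further changes lie in C9-N4 and N4-C5. The steps of its class are taken from two public data sets and computed anew: those in which the same pattern of bonds between the same elements forms, breaks and changes in order.

What is the starting molecule? It is an imine whose nitrogen, N4, carries a methoxycarbonyl group. N4 stands between two carbons: a double bond joins it to C9, and a single bond joins it to C5. N4 bears no hydrogen.

What sits at the other reacting atoms? C5 is a carbonyl carbon: it bears a doubly bonded oxygen, N4 and O8. The other neighbour of O8 is a methyl group, which stays on O8 throughout the step. C9 bears two methyl groups and N4, and it has no hydrogen.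

How are the reacting atoms connected as drawn? They form an open chain, O8, C5, N4, C9, with O8 and C9 at its two ends, so the new bond joins the ends of that chain.

How many molecules take part? One: the step is an isomerisation with one reactant and one product. Neither structure carries a formal charge.

What happens along the chain? C9-O8 forms, O8-C5 breaks, C9-N4 drops to a single bond and N4-C5 rises to a double bond. At the saddle point the reacting atoms O8, C5, N4 and C9 form a ring of four atoms.

What is new in the product? It is an isocyanate: C5 now bears two double bonds, one to N4 and one to its oxygen, and C9 is a saturated carbon that bears the methoxy group, N4 and its two methyl groups.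

Electronic energies in the gas phase, barriers from the minimum at the reactant end of the path; both levels on geometries from B3LYP-D3(BJ)/def2-SVP. At M06-2X/def2-TZVP this step's barrier is 45.5 kcal/mol, at ωB97M-V/def2-TZVP 43.0 kcal/mol: a move by -2.5 kcal/mol. Over 72 steps of the class, computed alike, that change has a median of -3.7 kcal/mol; its middle eight tenths run from -4.5 kcal/mol to -2.5 kcal/mol: this step lies at the upper edge of that span. For a next step of this class computed alike: add the class's median to the barrier at M06-2X/def2-TZVP and allow for 1.2 kcal/mol: in eight of ten or more of these steps the sum lay that near the barrier at ωB97M-V/def2-TZVP. For this step too the sum came within the allowance: 41.8 kcal/mol, 1.2 kcal/mol from its barrier at ωB97M-V/def2-TZVP; with nothing added the two barriers lie 2.5 kcal/mol apart; this step is one of the 72 steps counted.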